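`C[c:8]1[n:10][cH:3][cH:9][n:2][n:1]1.NC(=O)[CH:11]=[CH2:4]`

Look first at the ring in the drawing. It holds six atoms: C8, N10, C3, C9, N2 and N1. C8 carries the methyl group and stands between two ring nitrogens, N1 and N10. C9 carries only a hydrogen, and its neighbours are N2 and C3. C8 and C9 are linked through N10 and C3 on one side and through N1 and N2 on the other. Now look at the second molecule. C11 carries the amide group, and C4 is the bare methylene end of the double bond. Here is the step as drawn: `C[c:8]1[n:10][cH:3][cH:9][n:2][n:1]1.NC(=O)[CH:11]=[CH2:4]>>C[C@@:8]12[N:10]=[CH:3][C@@H:9]([N:2]=[N:1]1)[C@@H:11](C(N)=O)[CH2:4]2`. The step drawn here, read from left to right, is a Diels-Alder reaction of an azine with an alkene.

Which bonds have to change? You can read that off the two sides of the arrow. C8-C4 forms and C9-C11 forms. C4-C11 drops to a single bond. In the product N1-N2 and N10-C3 stand as double bonds. C8 and C9 are now joined by three bridges: N1 and N2, N10 and C3, C4 and C11. The methyl group stays on C8, and the amide group stays on C11.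

Now take the view of a forecaster who saw no number. How hard should this step be? The forecaster reasoned that the ring nitrogens would leave the ring poor in electrons, and it reasoned that the amide group would do the same to the alkene. It thought that neither partner would donate strongly to the other. It thought that interrupting the ring would add to the cost. It thought that the methyl group on C8 would get in the way. The forecaster concluded that the barrier would be high.

And should the two new bonds keep pace? The forecaster argued that the bond at the substituted terminus C8 would lag. It reasoned that C9 would be the richer in electrons of the two termini. It expected C9-C11 to move ahead of C8-C4. The forecaster reasoned that a high barrier and the interrupted ring would place the transition state centrally. The forecaster pictured one stage through one transition state.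

Now you can follow the atoms along the path, and two conventions come in here. Energies are given in electronic energy at B3LYP-D3(BJ)/def2-SVP in the gas phase, unless something else is named, and a barrier is counted from the complex of the two partners. The charges are IAO charges and the bond orders are of Wiberg's kind, in the IAO basis.

What should you watch? Watch the two distances that have to close, C8-C4 and C9-C11, and the energy beside them. What do you see on the way up? 25% into the stretch of the path in which the bonds change, the electronic energy at B3LYP-D3(BJ)/def2-SVP in the gas phase stands at 15.1 kcal/mol above the complex of the two partners; C8-C4 is 2.42 Å long (bond order 0.12), C9-C11 is 2.45 Å long (0.12).

Next, go to the highest point of the path. Where does the transition state lie? The transition state lies at 56% of the stretch of the path in which the bonds change. The summit comes with a barrier in electronic energy above the complex of the two partners at B3LYP-D3(BJ)/def2-SVP in the gas phase that comes to 22.4 kcal/mol. Beside it stands a barrier in electronic energy above the complex of the two partners at ωB97M-V/def2-TZVP//B3LYP-D3(BJ)/def2-SVP in the gas phase that comes to 23.7 kcal/mol. The blind forecast of 28.0 kcal/mol for the barrier in electronic energy above the complex of the two partners at B3LYP-D3(BJ)/def2-SVP in the gas phase came out 5.6 kcal/mol too high.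

Read the same two distances on that summit: 56% into the stretch of the path in which the bonds change, the electronic energy at B3LYP-D3(BJ)/def2-SVP in the gas phase stands at 22.4 kcal/mol above the complex of the two partners; C8-C4 is 2.10 Å long (bond order 0.41), C9-C11 is 2.13 Å long (0.40). At 56% of that stretch the path is not yet at its end: the energy there lies 28.9 kcal/mol above the minimum at the product end of the path. The calculation gives a reaction energy in electronic energy between the minima at the two ends of the path at B3LYP-D3(BJ)/def2-SVP in the gas phase that comes to -6.5 kcal/mol.

Do the two new bonds change one after the other? Compare them at the summit: C8-C4 and C9-C11 are about equally far along at the transition state. Then compare them along the stretch: C8-C4 reaches half of its change at 60% of the stretch of the path in which the bonds change, and C9-C11 reaches half of its change at 60% of that stretch. As for the sequence, the blind forecast that C9-C11 would change before C8-C4 along the path does not hold: along the path C8-C4 and C9-C11 change together.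

Where on the path does the summit stand, if you go by the bonds? The forecast that the transition state would be central holds: judged by how far the bond changes have come, the transition state is central. And how many stages are there? The forecast that the path would run in one stage holds: the path runs in one stage. For steps of this kind the more reliable ωB97M-V/def2-TZVP puts the reaction energy about 6 kcal/mol lower than B3LYP-D3(BJ)/def2-SVP does, which would make it about -12 kcal/mol for this step.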